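Two bonds are at stake in `CC(=O)c1ccc([C:2](=[CH2:4])[CH2:5][O:9][C:7](C)=[S:3])cc1>>CC(=O)c1ccc([C:2]([CH2:4][S:3][C:7](C)=[O:9])=[CH2:5])cc1`: S3-C4 has to be made and O9-C5 has to be broken. As drawn, from left to right, this step is a concerted [3,3] rearrangement of an O-allylic thiono compound to the S-allylic thiolo compound. The reactant is built on an allyl unit of three carbons, C4, C2 and C5. C2 is its middle carbon: it is joined by a double bond to C4, a terminal methylene, and by a single bond to C5, a methylene that carries O9. C2 also carries a benzene ring, and the ring carbon opposite the one bonded to C2 holds an acetyl group. O9 has two single bonds, one to C5 and one to C7. C7 is a thiocarbonyl carbon: it bears a methyl group and is double-bonded to S3, which has no other neighbour. Read along the chain from S3 to C4, the atoms run through C7, O9, C5 and C2. At the saddle point these reacting atoms form a ring of six atoms, in a chair shape. In the product, S3-C4 is the new bond, and C4 is a methylene that bears S3. S3-C7 drops to a single bond and C7-O9 rises to a double bond: C7 is now a carbonyl carbon bearing O9, S3 and the methyl group. C2-C4 drops to a single bond and C5-C2 rises to a double bond: C5 is now the terminal methylene on C2. Both barriers are electronic energies in the gas phase, counted from the reactant at its lowest located minimum, on geometries from B3LYP-D3(BJ)/def2-SVP. Between B3LYP-D3(BJ)/def2-SVP and ωB97M-V/def2-TZVP this step's barrier moves by +4.1 kcal/mol: from 29.5 kcal/mol to 33.6 kcal/mol. Of its class 201 steps are computed alike: for them that move has a median of +5.1 kcal/mol, and eight of ten lie between +4.1 kcal/mol and +5.8 kcal/mol: this step lies at the lower edge of that span. Take the barrier at B3LYP-D3(BJ)/def2-SVP of a next step computed alike and add the median of its class; the barrier at ωB97M-V/def2-TZVP should lie within 1.0 kcal/mol of that: of the steps counted, eight of ten or more bear that out. On this step itself the barrier at B3LYP-D3(BJ)/def2-SVP lies 4.1 kcal/mol from the one at ωB97M-V/def2-TZVP; the median added brings it to 34.6 kcal/mol, 1.0 kcal/mol away: within the allowance. This step is one of the 201 steps counted.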